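Two bonds change in `C[S@@H+:6][Si-:1](c1ccc(Br)cc1)c1ccc(Br)cc1>>C[S:6][SiH:1](c1ccc(Br)cc1)c1ccc(Br)cc1`: Si1-H6 forms and S6-H6 breaks. H6 starts on S6, which also bears the methyl group and Si1 and carries the formal positive charge. Si1 bears the two bromophenyl groups and the formal negative charge. In the product both formal charges are gone: S6 holds the methyl group and Si1, and Si1 holds the former H6 and the two bromophenyl groups.

The step drawn here, read from left to right, is a shift of a hydrogen from sulfur to silicon in the Lewis adduct of a silylene with a single thiol molecule, the second half of the insertion into the S-H bond, computed in the gas phase.

On which structures do the energies of this step rest? The saddle point and the minima on both sides were optimised at B3LYP-D3(BJ)/def2-SVP, and every other level named below is a single point on those geometries. Unless the sentence names something else, read every energy as electronic energy at B3LYP-D3(BJ)/def2-SVP in the gas phase and every barrier as measured from the reactant at its lowest located minimum.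

What does a change of level do to the barrier of this hydrogen shift? Start with the dispersion term: at B3LYP-D3(BJ)/def2-SVP, in electronic energy, the D3(BJ) dispersion term raises the barrier, counted from the reactant at its lowest located minimum, by 2.0 kcal/mol. The next level brings in a second basis set: going from B3LYP-D3(BJ)/def2-SVP to B3LYP/6-31G(d)//B3LYP-D3(BJ)/def2-SVP, in electronic energy in the gas phase, moves the barrier, counted from the reactant at its lowest located minimum, by 0.7 kcal/mol: the two values count as about the same (this shift includes the effect of dropping the dispersion correction). A second functional on that basis set makes up the level after it: going from B3LYP-D3(BJ)/def2-SVP to M06-2X/6-31G(d)//B3LYP-D3(BJ)/def2-SVP, in electronic energy in the gas phase, raises the barrier, counted from the reactant at its lowest located minimum, by 3.2 kcal/mol. The remaining level has the basis set of the geometry's own level, with another functional: going from B3LYP-D3(BJ)/def2-SVP to ωB97X-D/def2-SVP//B3LYP-D3(BJ)/def2-SVP, in electronic energy in the gas phase, moves the barrier, counted from the reactant at its lowest located minimum, by 0.7 kcal/mol: the two values count as about the same.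

How high, then, is the barrier itself at each of these levels? H6 has to pass a 13.3 kcal/mol barrier at B3LYP-D3(BJ)/def2-SVP in the gas phase, in electronic energy, above the reactant at its lowest located minimum. With the dispersion term taken away, the calculation gives an 11.3 kcal/mol barrier at B3LYP/def2-SVP//B3LYP-D3(BJ)/def2-SVP in the gas phase, in electronic energy, above the reactant at its lowest located minimum. Then comes a 12.6 kcal/mol barrier at B3LYP/6-31G(d)//B3LYP-D3(BJ)/def2-SVP in the gas phase, in electronic energy, above the reactant at its lowest located minimum. The step is next assigned a 16.5 kcal/mol barrier at M06-2X/6-31G(d)//B3LYP-D3(BJ)/def2-SVP in the gas phase, in electronic energy, above the reactant at its lowest located minimum. The series closes with a 14.0 kcal/mol barrier at ωB97X-D/def2-SVP//B3LYP-D3(BJ)/def2-SVP in the gas phase, in electronic energy, above the reactant at its lowest located minimum.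

And where does the path end, with the former H6 on Si1 and both formal charges gone? The step carries a -46.9 kcal/mol reaction energy at B3LYP-D3(BJ)/def2-SVP in the gas phase, in electronic energy, between the reactant and the product, each at its lowest located minimum. Next stands a -49.6 kcal/mol reaction energy at B3LYP/def2-SVP//B3LYP-D3(BJ)/def2-SVP in the gas phase, in electronic energy, between the reactant and the product, each at its lowest located minimum. Then comes a -51.7 kcal/mol reaction energy at B3LYP/6-31G(d)//B3LYP-D3(BJ)/def2-SVP in the gas phase, in electronic energy, between the reactant and the product, each at its lowest located minimum. The fourth level assigns a -49.6 kcal/mol reaction energy at M06-2X/6-31G(d)//B3LYP-D3(BJ)/def2-SVP in the gas phase, in electronic energy, between the reactant and the product, each at its lowest located minimum. The series closes with a -50.7 kcal/mol reaction energy at ωB97X-D/def2-SVP//B3LYP-D3(BJ)/def2-SVP in the gas phase, in electronic energy, between the reactant and the product, each at its lowest located minimum.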